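Look at which groups sit on the reacting atoms in `[CH:1]#[N+:5][NH-:4].c1csc([CH:3]=[O:6])c1>>c1csc([C@@H:3]2[NH:4][N:5]=[CH:1][O:6]2)c1`: a lone hydrogen on C1, a lone hydrogen on N4, and on C3 a hydrogen plus a thiophene ring, joined through the ring carbon next to sulfur. The step drawn here, read from left to right, is a 1,3-dipolar cycloaddition of a nitrile imine to a carbonyl group.

What is the three-atom partner? It is the chain C1, N5, N4, with C1 triple-bonded to N5 and N5 singly bonded to N4. N5 carries the formal positive charge, N4 carries the formal negative charge, and C1 carries no formal charge. Each end of the chain has a hydrogen as its one substituent. And the two-atom partner? You are looking at an aldehyde: C3 is double-bonded to O6, and its other two neighbours are the hydrogen and the thiophene ring of four carbons and a sulfur. That sulfur stands two bonds away from C3, and the bonds of the ring stay as drawn on both sides of the arrow.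

Which atoms meet? You can read it off the product: C1 is joined to O6, and N4 is joined to C3. So C1-O6 forms and N4-C3 forms, two new bonds. O6-C3 drops to a single bond. C1-N5, drawn triple in the reactant, stands as a double bond in the product. What is new at the end? A five-membered ring of C1, O6, C3, N4 and N5, uncharged as drawn, with C3 now bearing its hydrogen, the thiophene ring, O6 and N4 as a defined stereocentre.

Electronic energies in the gas phase, barriers from the separated molecules; both levels on geometries from B3LYP-D3(BJ)/def2-SVP. 9.8 kcal/mol at M06-2X/def2-TZVP, 8.2 kcal/mol at ωB97M-V/def2-TZVP: this step's barrier moves by -1.6 kcal/mol between the two. Its class, 35 steps computed alike, has a median of -2.0 kcal/mol for that change, with eight of ten from -3.3 kcal/mol to -1.5 kcal/mol: this step lies inside that span. A next step of this class computed alike: its barrier at M06-2X/def2-TZVP plus the class's median, give or take 1.3 kcal/mol, is what to expect at ωB97M-V/def2-TZVP: it held in eight of ten or more of these steps. For this step too the sum came within the allowance: 7.8 kcal/mol, 0.4 kcal/mol from its barrier at ωB97M-V/def2-TZVP; taken as it is, the barrier at M06-2X/def2-TZVP misses that at ωB97M-V/def2-TZVP by 1.6 kcal/mol; this step is itself among the 35 steps counted.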